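What could the forecaster see, and what not? It saw the drawn structures, the list of bonds that change, the method and the medium. It saw no energy, no length and no bond order. The reactant is `CC[C@@H](O)C#N`, written with labels as `CC[C@H:4](C#N)[OH:3]`. C4 carries an ethyl group, a cyano group, the hydrogen H4 and the oxygen O3, and O3 carries H3. The products are `CC[C:4](=[O:3])C#N` and `[H][H]`. Reading the two sides against each other, C4-H4 breaks, O3-H3 breaks and H4-H3 forms, while C4-O3 rises to a double bond. The reacting atoms form a ring of four atoms at the transition state.

From this the forecaster reasoned that the small ring would force the two hydrogens to approach each other at poor angles. It reasoned that two sigma bonds would be given up at once, with only the bond between the hydrogens and a carbonyl pi bond gained in return. The barrier was therefore expected to lie above those of ordinary polar steps. The forecaster thought the cyano group should make H4 a poorer hydride. It also thought that conjugation of the cyano group with the new carbonyl and donation from the ethyl group should help. The forecaster judged that these influences would roughly cancel, so it expected a barrier a little under that of a plain secondary alcohol. On the geometry, the forecaster pictured the bond between the hydrogens as close to complete at the saddle point. It reasoned that the oxygen would grip its hydrogen tightly and release it last, so the stretch of that bond should be moderate. The forecaster concluded that the transition state would be late.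

What has to be known before any of this can be weighed? That the stationary point is a proper saddle point, to begin with. The optimised structure has a single imaginary frequency of 2293i cm-1. Which stretches carry that mode? In it, H4-H3 makes up 44% of the stretching of the three forming and breaking bonds in the imaginary mode, and O3-H3 makes up 44% of the stretching of the three forming and breaking bonds in the imaginary mode.

How close have the two hydrogens come? The saddle point shows H4-H3 at 1.02 Å at the transition state, against H4-H3 at 0.76 Å at the product end of the path. The blind forecast of 1.00 Å for H4-H3 at the transition state came out 0.02 Å too short, which counts as a hit.

How far has H3 moved from its oxygen? The bond starts with O3-H3 at 0.97 Å at the reactant end of the path and is found with O3-H3 at 1.38 Å at the transition state. On this distance, the forecast of 1.30 Å for O3-H3 came out 0.08 Å too short, which counts as a hit.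

The third bond of the ring has C4-H4 at 1.11 Å at the reactant end of the path and C4-H4 at 1.51 Å at the transition state.

How high is the climb? A convention comes before the number: barriers are counted from the minimum at the reactant end of the path; unless something else is named they are given in electronic energy, in the gas phase, at B3LYP-D3(BJ)/def2-SVP. Two other functionals, applied to the same geometries, yield a 97.6 kcal/mol barrier in electronic energy above the minimum at the reactant end of the path at M06-2X/def2-TZVP//B3LYP-D3(BJ)/def2-SVP in the gas phase and a 95.7 kcal/mol barrier in electronic energy above the minimum at the reactant end of the path at ωB97M-V/def2-TZVP//B3LYP-D3(BJ)/def2-SVP in the gas phase. At the level of the geometry itself the calculation finds a 92.4 kcal/mol barrier in electronic energy above the minimum at the reactant end of the path at B3LYP-D3(BJ)/def2-SVP in the gas phase. The blind forecast of 82.0 kcal/mol for the barrier in electronic energy above the minimum at the reactant end of the path at B3LYP-D3(BJ)/def2-SVP in the gas phase came out 10.4 kcal/mol too low.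

Where on the path does the saddle point stand? Lengths alone leave that open, and a second convention is needed: charges are IAO charges and bond orders are Wiberg bond orders in the IAO basis. Bond by bond, H4-H3 has made 27% of its change in bond order at the transition state, and C4-H4 has made 61% of its change in bond order. By this measure the bond between the hydrogens is less complete than the forecaster pictured. For the bond to oxygen, O3-H3 has made 79% of its change in bond order. That puts it ahead of C4-H4, so the guess that the oxygen would release its hydrogen last does not hold. In the mean, on average the three forming and breaking bonds stand at 55% of their change in bond order. As to the position, the blind forecast that the transition state would be late does not hold: this is a central transition state.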